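The bonds to be made and broken stand in `O=[C:5]([N:2]=[N+:9]=[N-:3])[C:7]1(c2cc(F)cc(F)c2)CC1>>[N:3]#[N:9].O=[C:5]=[N:2][C:7]1(c2cc(F)cc(F)c2)CC1`: C7-N2 forms, C7-C5 breaks and N2-N9 breaks. As drawn, from left to right, this step is a Curtius rearrangement. The left side is a single molecule, an acyl azide. Its carbonyl carbon, C5, bears a doubly bonded oxygen and has single bonds to N2 and to C7. N2 is the inner end of the azide chain: it is doubly bonded to N9, which carries the formal positive charge, and N9 is doubly bonded to N3, which carries the formal negative charge. The molecule also contains a three-membered carbocycle, a cyclopropane ring. C7 belongs to that ring, and its neighbours in the ring are methylene carbons. C7 also bears a phenyl ring with a fluorine at each of the positions meta to C7.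

The right side consists of two molecules. One is dinitrogen, made up of N3 and N9, where N9-N3 rises to a triple bond and neither atom carries a formal charge. The other is an isocyanate. C7 passes from C5 to N2, and N2 now stands between C5 and C7. C5-N2 rises to a double bond, and C5 has oxygen and N2 as its two partners, each joined by a double bond. This second product is neutral, with no formal charge on any atom.

The geometries come from B3LYP-D3(BJ)/def2-SVP and stay the same at both levels; a reaction energy is the difference between the separate, relaxed molecules of the two sides; the energies are electronic, in the gas phase. At B3LYP-D3(BJ)/def2-SVP this step's reaction energy is -40.6 kcal/mol; at ωB97M-V/def2-TZVP it is -49.8 kcal/mol; that is a shift of -9.2 kcal/mol. Within the class, over 224 counted steps, the same change of level shifts the reaction energy by -9.1 kcal/mol in the median, by -9.6 kcal/mol to -8.6 kcal/mol in eight of ten; this step, one of those counted, lies inside that span. On a further step of the class, take 9.1 kcal/mol off its reaction energy at B3LYP-D3(BJ)/def2-SVP to estimate the one at ωB97M-V/def2-TZVP, usually to within 0.5 kcal/mol, as far as that span reaches from the median; such a margin covers the move from one level to the other and says nothing of the error left at the second. On this step: -40.6 kcal/mol less 9.1 kcal/mol gives -49.7 kcal/mol, against -49.8 kcal/mol at ωB97M-V/def2-TZVP, a gap of 0.1 kcal/mol, inside the margin.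

How often such an estimate holds was counted on some computed cases of the class; for further cases it may hold less often.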